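Before any number, what sits on the reacting atoms as drawn? The reaction is `c1([c:9]c(cc(OC)c1)OC)N(C(c1cncc(c1)N1C[C@@H]2N[C@@H](C2)C1)=O)C[CH:6]=[CH2:2]>>[C@@H]12CN(C[C@H](C2)N1)c1cc(C(=O)N2C[C@H:6]([CH2:2])[c:9]3c(cc(cc32)OC)OC)cnc1`. On the left, C9 is a ring carbon with no hydrogen, and its two ring neighbours carry a methoxy group and the amide nitrogen. C6 is the inner carbon of the allyl group on that same nitrogen, and C2 is the terminal methylene carbon of that group. The nitrogen also bears a carbonyl group joined to a pyridine ring, which carries the bicyclic diamine. What has to change? One bond forms, C6-C9, and C2-C6 falls to a single bond. The drawing shows a five-membered ring closure by an aryl radical onto an allyl group.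

From these structures the forecaster reasoned that a highly reactive aryl radical at C9 would give an early transition state. It expected the barrier to come mainly from the short tether, which should force an imperfect attack angle. An early transition state should leave the forming bond long, and the ring constraint should pull it in slightly.

How far apart do C6 and C9 stand at the transition state, and what of C2-C6 there? The calculation finds C6-C9 at 2.34 Å in the transition structure, next to C2-C6 at 1.34 Å in the transition structure. The guess of 2.32 Å for C6-C9 is 0.02 Å shorter than the calculated value. What does C2-C6 look like on either side of that picture? The two sides show a C2-C6 distance of 1.33 Å at the path's reactant end and C2-C6 at 1.49 Å at the path's product end. The new bond comes to C6-C9 at 1.52 Å at the path's product end.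

How large is the barrier? For the energies, counting starts at the path's first minimum, in gas-phase electronic energy. The origin of both energies and geometries is a neural network potential, OrbMol v2. The computation shows a 1.1 kcal/mol barrier. The blind guess of 6.0 kcal/mol for the barrier lies 4.9 kcal/mol over the calculated value. Where does the step finish? The closure comes with a reaction energy of -36.9 kcal/mol between the minima at either end. The path started from one initial conformer. The potential approximates ωB97M-V/def2-TZVPD.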